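The forecaster could see the structures, the bonds that change, the level of theory, the medium and what was asked. It could see no number of the calculation: no energy, no length and no bond order. Two molecules stand on the left of the drawn step, and one ring stands on the right.

The step as drawn is `CC[N-:9]/[N+:5](C)=[N:2]/C.C[CH:6]=[CH2:3]>>CC[N:9]1[N:5](C)[N:2](C)[C@H:6](C)[CH2:3]1`.

As drawn, from left to right, this step is a 1,3-dipolar cycloaddition of an azimine to an alkene.

Partner A is `CC[N-:9]/[N+:5](C)=[N:2]/C`, which bears N2, N5 and N9, and partner B is `[CH2:3]=[CH:6]C`, which bears C3 and C6.

In the three-nitrogen chain, N5 stands in the middle and bears a methyl group and the formal positive charge. N9 bears the ethyl group and the formal negative charge. N2 bears the second methyl group and is joined to N5 by a double bond. In propene, C6 bears the methyl group and C3 is the methylene end. Two bonds form, N2-C6 and N9-C3, and a five-membered ring closes through N9, N5, N2, C6 and C3. N2-N5 drops to a single bond, and C6-C3 drops to a single bond.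

The forecaster reasoned that the anionic N9 would be the better donor of the two chain ends. It expected C3 to be the more electron-poor end of the alkene and the more open one, though it was probably mistaken about the polarity, since propene's methyl group makes C3 the more electron-rich end. The forecaster thought N2 the less nucleophilic end, and it thought the methyl group on C6 would stand in the way. It therefore expected N9-C3 to be the tighter of the two bonds at the transition state, and it expected N2-C6 to lag. The forecaster judged propene to be an unactivated alkene. It expected the free-energy barrier to combine an electronic climb with the price of bringing two molecules together. The forecaster assumed that ring formation would run strongly downhill, and it concluded that this would push the transition state toward the reactant side. An early transition state was what it expected.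

Turn now to the calculated saddle point, beginning with its geometry. The optimised structure, with a single imaginary frequency of 373i cm-1, has an N9-C3 distance of 2.10 Å at the transition state. The forecast of 2.15 Å for N9-C3 is 0.05 Å longer than the calculated value and counts as a hit. The other end of the chain shows an N2-C6 distance of 2.14 Å. The forecast of 2.35 Å for N2-C6 is 0.21 Å longer than the calculated value. For scale, the closed ring carries an N9-C3 distance of 1.46 Å at the product end of the path and an N2-C6 distance of 1.47 Å.

How far have the bonds come at the saddle point? Charges are IAO charges and bond orders are Wiberg bond orders in the IAO basis, at B3LYP-D3(BJ)/def2-SVP. In these terms the structure shows N2-C6 with a bond order of 0.38 at the transition state and N9-C3 with a bond order of 0.42. Within the partners, the calculation gives N2-N5 with a bond order of 1.27, C6-C3 with a bond order of 1.48 and N9-N5 with a bond order of 1.27. N2-C6 has covered 39% of the way to its product bond order, and N9-C3 has covered 42% of the way to its product bond order. On average the two forming bonds stand at 40% of their change in bond order. The blind forecast that the transition state would be early does not hold: this is a central transition state. For the two new bonds, at the transition state, N9-C3 and N2-C6 are about equally far along. Of the stretching of the two forming bonds in the imaginary mode, N2-C6 makes up 50%. The path has a single stage.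

Energies come next: energies are given in free energy (low modes after Grimme, 1 M) at ωB97M-V/def2-TZVP//B3LYP-D3(BJ)/def2-SVP in the gas phase and a barrier is counted from the separated molecules, unless something else is named. The transition state computed for this step is the endo one. The step as a whole comes to a reaction energy that comes to -20.2 kcal/mol between the separate, relaxed molecules of the two sides, in free energy (low modes after Grimme, 1 M) at ωB97M-V/def2-TZVP//B3LYP-D3(BJ)/def2-SVP in the gas phase. On the way up, the electronic distortion energy of partner B at B3LYP-D3(BJ)/def2-SVP in the gas phase, 9.9 kcal/mol, is smaller than that of partner A, 25.1 kcal/mol. Against this cost stands an electronic interaction energy of -12.9 kcal/mol between the two distorted partners at the transition state at B3LYP-D3(BJ)/def2-SVP in the gas phase. The 25.1 kcal/mol of electronic energy to distort partner A, the 9.9 kcal/mol of electronic energy to distort partner B and the electronic interaction energy of -12.9 kcal/mol between them add up to the barrier of 22.1 kcal/mol in electronic energy above the separated molecules at B3LYP-D3(BJ)/def2-SVP in the gas phase. Last comes a barrier of 40.2 kcal/mol above the separated molecules, in free energy (low modes after Grimme, 1 M) at ωB97M-V/def2-TZVP//B3LYP-D3(BJ)/def2-SVP in the gas phase. The blind forecast of 23.0 kcal/mol for the barrier in free energy (low modes after Grimme, 1 M) above the separated molecules at ωB97M-V/def2-TZVP//B3LYP-D3(BJ)/def2-SVP in the gas phase lies 17.2 kcal/mol under the calculated value.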